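Start with the drawing, `C[C@]1(C(F)(F)F)C[C@H:6]2[CH:1]=[N:2][C@@H:4]1[N:7]=[N:3]2>>C[C@]1(C(F)(F)F)C[CH:6]=[CH:1][N:2]=[CH:4]1.[N:3]#[N:7]`, and look at what sits on the reacting atoms. C4 is a bridgehead with one hydrogen. Its neighbours are N7 of the azo bridge, N2 of the imine, and a quaternary carbon that bears a methyl group and a trifluoromethyl group. C6 is the other bridgehead, also with one hydrogen, and it is joined to N3, to C1 of the imine, and to a methylene group. Three bridges link C4 and C6: the azo unit, the imine unit, and the methylene group with the quaternary carbon.

What has to change? Two bonds break, C6-N3 and N7-C4. N3 and N7 leave as dinitrogen, so N3-N7 rises to a triple bond. In the ring left behind, C6-C1 rises to a double bond, C4-N2 rises to a double bond, and N2-C1 drops to a single bond. The methyl and trifluoromethyl groups stay on their quaternary carbon throughout.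

The step drawn here, read from left to right, is a retro-Diels-Alder loss of dinitrogen from the bicyclic adduct of an azine and an alkene.

What would you expect from these structures alone? Begin with the shape of the path. The forecaster pictured one cyclic transition state and one concerted motion of both bonds, a path in one stage.

Which bond should go ahead? The two breaking bonds sit in different surroundings as drawn. The forecaster reasoned that the lone pair on N2 should stabilise C4 as its bond to N7 loosens, and that the electron-withdrawing quaternary neighbour should weaken that bond further. C6 was thought to have no such help. From this the forecaster expected N7-C4 to run ahead of C6-N3.

Where should the transition state stand? The forecaster reasoned that the large driving force of forming dinitrogen should place it before the midpoint of the bond stretching. It reasoned too that two bonds would have to lengthen on the way there. The forecaster concluded that the transition state would be central.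

And the barrier? The forecaster argued that loss of dinitrogen should come fairly easily where a conjugated ring forms in the same motion.

Now walk the path from the reactant end. Before the first figure, one convention: barriers are counted from the minimum at the reactant end of the path; unless something else is named they are given in electronic energy, in the gas phase, at B3LYP-D3(BJ)/def2-SVP. For the bonds, bond orders are Wiberg bond orders in the IAO basis. At each point you want three things: the energy, the lengths of C6-N3 and N7-C4, and their bond orders. Begin at the start of the stretch and look at the two bonds that must break.

1% into the stretch of the path in which the bonds change, the electronic energy at B3LYP-D3(BJ)/def2-SVP in the gas phase stands at 1.2 kcal/mol above the minimum at the reactant end of the path; C6-N3 is 1.58 Å long (bond order 0.87), N7-C4 is 1.58 Å long (0.87).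

Next comes the saddle point. Where on the path does it stand? The transition state lies at 26% of the stretch of the path in which the bonds change. How high is it? The climb comes out as a barrier of 7.1 kcal/mol in electronic energy above the minimum at the reactant end of the path at B3LYP-D3(BJ)/def2-SVP in the gas phase. Beside it stands a barrier of 10.3 kcal/mol in electronic energy above the minimum at the reactant end of the path at ωB97M-V/def2-TZVP//B3LYP-D3(BJ)/def2-SVP in the gas phase.

On the height, the blind forecast of 28.0 kcal/mol for the barrier in electronic energy above the minimum at the reactant end of the path at B3LYP-D3(BJ)/def2-SVP in the gas phase came out 20.9 kcal/mol too high. As for the place of the saddle point, the blind forecast that the transition state would be central does not hold: judged by how far the bond changes have come, the transition state is early.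

Do the two breaking bonds change together or one after the other? C6-N3 and N7-C4 are about equally far along at the transition state. Take each bond on its own: C6-N3 reaches half of its change at 33% of the stretch of the path in which the bonds change, and N7-C4 reaches half of its change at 35% of that stretch. As to the sequence, the blind forecast that N7-C4 would change before C6-N3 along the path stays open: the calculation does not settle it. The forecast that the path would run in one stage holds: along the path the bonds change in one stage.

Now look at the same two bonds on the other side of the saddle point.

75% into the stretch of the path in which the bonds change, the electronic energy at B3LYP-D3(BJ)/def2-SVP in the gas phase stands at 13.4 kcal/mol below the minimum at the reactant end of the path; C6-N3 is 2.35 Å long (bond order 0.10), N7-C4 is 2.27 Å long (0.11). At 75% of that stretch the path is not yet at its end: the energy there lies 20.3 kcal/mol above the minimum at the product end of the path. For the whole step the calculation gives a reaction energy in electronic energy between the minima at the two ends of the path at B3LYP-D3(BJ)/def2-SVP in the gas phase that comes to -33.7 kcal/mol.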